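In `C[Si:9](C)(C)[C@@H:5]1[CH:6]=[CH:3][CH:8]=[C:2]1OC(F)(F)F>>C[Si:9](C)(C)[C@:2]1(OC(F)(F)F)[CH:5]=[CH:6][CH:3]=[CH:8]1`, one bond forms and one breaks: Si9-C2 forms and Si9-C5 breaks. The reactant `C[Si:9](C)(C)[C@@H:5]1[CH:6]=[CH:3][CH:8]=[C:2]1OC(F)(F)F` is a cyclopentadiene, a ring of five carbon atoms. C5 is its saturated carbon and carries the trimethylsilyl group and one hydrogen. The other four ring carbons make up the diene: C3-C6 and C2-C8 are drawn as double bonds, and C8-C3 as the single bond between them. C2 also bears the trifluoromethoxy group, and it is a direct ring neighbour of C5. The silicon atom therefore passes from one ring carbon to the next one, and the carbon at the end of the diene receives it. The carbon skeleton cannot stay as it is once that happens. C5 loses its bond to silicon and joins the diene, so C5-C6 rises to a double bond. C2 takes up silicon and becomes saturated, so C2-C8 drops to a single bond. Between these two ends, C3-C6 drops to a single bond and C8-C3 rises to a double bond. Four ring bonds thus change their order in the same step as the two bonds at silicon. The product `C[Si:9](C)(C)[C:2]1(OC(F)(F)F)[CH:5]=[CH:6][CH:3]=[CH:8]1` is again a cyclopentadiene, now with C2 as the saturated carbon, bearing the trimethylsilyl and the trifluoromethoxy groups on the same atom, and with C5-C6 and C8-C3 as its double bonds. C5 keeps its hydrogen, and the methyl groups on silicon stay in place. No atom enters or leaves, so reactant and product are isomers, and both are neutral, with no formal charge on any atom. How high is the barrier to this shift of silicon?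

Energies are electronic, at B3LYP-D3(BJ)/def2-SVP; the barrier is counted from the minimum at the reactant end of the path; each number in a solvent rests on single points at the gas-phase geometries and is set against the gas phase; 0.5 kcal/mol or less counts as about the same. For this step the calculation gives a barrier of 19.4 kcal/mol in the gas phase. The conductor-like model lowers the barrier by 0.3 kcal/mol in acetonitrile and lowers it by 0.1 kcal/mol in toluene: both count as about the same as in the gas phase. SMD lowers the barrier by 0.3 kcal/mol in acetonitrile and leaves it unchanged to the tenth of a kcal/mol in toluene: both count as about the same as in the gas phase. For each solvent the two continuum models, the conductor-like one and SMD, give barriers within 0.5 kcal/mol of each other. By charge is meant the IAO charge. The labelled atoms are the silicon atom Si9 and the ring carbons C2, C3, C5, C6 and C8: at them Si9-C2 forms, Si9-C5 breaks, C5-C6 and C8-C3 rise to double bonds, and C2-C8 and C3-C6 drop to single bonds. The labelled atoms bear about as much charge, whatever its sign, at the transition state as at the reactant end of the path. In every 100 steps computed alike whose labelled atoms bear about as much charge, signs aside, at the transition state, acetonitrile in the conductor-like model lowers the barrier in 46, raises it in 18 and leaves it about the same in 36: this step belongs to the 36 with about the same barrier; in SMD acetonitrile leaves this step's barrier about the same.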